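`O=[c:7]1[o:6][c:9](-c2ccccc2)[n:8][n:1]1-c1ccc(Cl)cc1`

Which groups sit at the reacting atoms? A para-chlorophenyl group sits on N1 and a phenyl group on C9 in the step as drawn, `O=[c:7]1[o:6][c:9](-c2ccccc2)[n:8][n:1]1-c1ccc(Cl)cc1>>O=[C:7]=[O:6].Clc1ccc([N-:1][N+:8]#[C:9]c2ccccc2)cc1`. The step drawn here, read from left to right, is a loss of carbon dioxide from a 1,3,4-oxadiazol-2(3H)-one to a nitrile imine.

What else do the reacting atoms carry? C7 bears a carbonyl oxygen outside the ring. O6 and N8 carry no group beyond the ring. On the chlorophenyl group the chlorine stands para to N1, and the phenyl group on C9 has no substituent.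

What is the reactant? It is a neutral molecule, `O=[c:7]1[o:6][c:9](-c2ccccc2)[n:8][n:1]1-c1ccc(Cl)cc1`, built on one five-membered ring with two nitrogens, one oxygen and two carbons. In that ring C7 is bonded to N1 and O6, O6 links C7 to C9, and N8 links C9 to N1.

Which bonds change? Two ring bonds break: C9-O6 and N1-C7. These two breaks divide the ring into a piece of two atoms, C7 and O6, and a piece of three atoms, N1, N8 and C9. The bond between the two nitrogens stays in place, and no new bond joins two atoms that were unbonded in the reactant.

What is new in the products? C7-O6 rises to a double bond, and C7 now bears two double bonds to oxygen in `O=C=O`. The second product, `Clc1ccc([N-:1][N+:8]#[C:9]c2ccccc2)cc1`, is an open chain: C9-N8 is drawn as a triple bond, N8 bears a formal positive charge, and N1 bears a formal negative charge.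

Geometries from B3LYP-D3(BJ)/def2-SVP; on them electronic energies in the gas phase, barriers from the reactant at its lowest located minimum. Between B3LYP-D3(BJ)/def2-SVP and B3LYP-D3(BJ)/def2-TZVP this step's barrier moves by -2.9 kcal/mol: from 53.4 kcal/mol to 50.5 kcal/mol. Its class, 35 steps computed alike, has a median of -2.8 kcal/mol for that change, with eight of ten from -3.3 kcal/mol to -2.5 kcal/mol: this step lies inside that span. Add the class's median to a barrier at B3LYP-D3(BJ)/def2-SVP: in eight of ten or more of these steps the sum lay within 0.5 kcal/mol of the barrier at B3LYP-D3(BJ)/def2-TZVP; on a next step of the class allow for as much. Held against this step: the sum, 50.6 kcal/mol, lies 0.1 kcal/mol from the barrier at B3LYP-D3(BJ)/def2-TZVP, 50.5 kcal/mol: inside the allowance. B3LYP-D3(BJ)/def2-TZVP puts this step's barrier too low: on the same geometries ωB97M-V/def2-TZVP gives 60.1 kcal/mol.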